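In the reaction `Fc1ccc([C@H:5]2[CH:7]=[CH:4][CH:1]=[CH:3]2)cc1>>Fc1ccc([C:5]2=[CH:7][CH:4]=[CH:1][CH2:3]2)cc1`, with H5-C3 to be made and H5-C5 to be broken, what changes at each labelled atom, and what barrier does the step carry?

As drawn, from left to right, this step is a [1,5]-sigmatropic hydrogen shift.

The reactant is a cyclopentadiene whose five ring atoms run C5, C7, C4, C1, C3, and C3 is bonded back to C5. C5 is the one saturated ring carbon. It bears H5 and a para-fluorophenyl group, and its two ring neighbours are C7 and C3. The ring holds two carbon-carbon double bonds, C7-C4 and C1-C3, and the single bond C4-C1 links them. Each of C7, C4, C1 and C3 bears one hydrogen and no other substituent. In the aryl group, the fluorine stands on the benzene carbon opposite the carbon attached to C5, and none of the bonds of that benzene ring stands among those that change.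

H5 is the one atom that changes its partner. H5-C5 breaks and H5-C3 forms, and C3 is a direct ring neighbour of C5, so the hydrogen ends on the adjacent ring atom. In the same step, four ring bonds change their order. C5-C7 rises to a double bond, and C7-C4 drops to a single bond. C4-C1 rises to a double bond, and C1-C3 drops to a single bond. The ring remains five-membered, and no carbon-carbon bond forms or breaks.

The product is a new cyclopentadiene with its double bonds at C5-C7 and C4-C1. C3 is now the saturated ring carbon, a methylene carbon bearing the former H5 and its original hydrogen, and C5 bears the para-fluorophenyl group as its one substituent.

Counted from the reactant at its lowest located minimum; in this class one molecule passes through the saddle point; all at B3LYP-D3(BJ)/def2-SVP, geometries and harmonic frequencies too, as an ideal gas at 298.15 K and 1 atm. A Gibbs free energy of activation adds to the electronic barrier the changes in zero-point energy, thermal enthalpy and, times minus the temperature, entropy. This reaction's barrier: 23.3 kcal/mol in electronic energy, 21.3 kcal/mol in free energy; the correction is -2.0 kcal/mol. 610 reactions counted for the class: a median correction of -1.9 kcal/mol, four in five between -2.9 kcal/mol and -1.1 kcal/mol; here it lies inside that range. For a further reaction of the class: its electronic barrier less 1.9 kcal/mol, margin 1.0 kcal/mol: enough in at least four of five counted reactions. For this reaction the median correction gives 21.4 kcal/mol, the computed barrier 21.3 kcal/mol: a gap of 0.1 kcal/mol, inside the margin.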